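The forecaster could see the two drawn structures, the list of bonds that change, and the method to be used. No energy, no distance and no picture of the saddle point was available to it. The starting material is `C/[CH:8]=[C:1](\O)[C:2](C)(C)[CH:4]=O`, an enol whose hydroxyl-bearing carbon C1 is joined on one side to C8 by a double bond and on the other side to C2. C2 carries two methyl groups and the formyl carbon C4. The product is `C[C:2](C)=[C:1](O)[C@@H:8](C)[CH:4]=O`. Reading one drawing against the other, the formyl group moves across the three-carbon unit: C2-C4 breaks and C4-C8 forms. In the drawings C1-C8 drops to a single bond and C2-C1 rises to a double bond. The reacting atoms C4, C2, C1 and C8 make up a ring of four atoms at the transition state.

The forecaster pictured the formyl carbon bridging C2 and C8 with both partial bonds stretched. It reasoned that a carbon shift across a ring of this size is not an easy process, so that the formyl group would have to use its own carbonyl system to keep the two partial bonds going. The forecaster argued that the price should lie above that of an ordinary pericyclic rearrangement, but that it should stay below simple cleavage of the bond to C2. The forecaster thought that the two methyl groups on C2 and the hydroxyl group on C1 would help the departure. It expected the tetrasubstituted double bond of the product to make the step release energy, and it expected the forming bond to be the longer of the two at the saddle point. The overall look of the transition state was guessed to be central.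

Now to the geometry of the optimised saddle point. The forming bond comes out as C4-C8 measuring 1.98 Å at the transition state, against C4-C8 measuring 1.52 Å at the product end of the path. The blind forecast of 2.30 Å for C4-C8 at the transition state is 0.32 Å longer than the calculated value. The breaking bond starts as C2-C4 measuring 1.53 Å at the reactant end of the path and is found as C2-C4 measuring 1.98 Å at the transition state. For this distance, the forecast of 2.10 Å for C2-C4 is 0.12 Å longer than the calculated value and counts as a hit.

The next question is how far each bond has come. A word on terms: by bond order is meant the Wiberg bond order in the IAO basis, by charge the IAO charge, at B3LYP-D3(BJ)/def2-SVP. The bridging carbon has a C4-C8 bond order of 0.49 at the transition state and a C2-C4 bond order of 0.48. The backbone shows a C2-C1 bond order of 1.17 and a C1-C8 bond order of 1.22. In terms of progress, on average the two forming and breaking bonds stand at 50% of their change in bond order. As to where the saddle point lies on the path, the blind forecast that the transition state would be central holds: the transition state is central.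

What remains is the cost. For the energies, the level is M06-2X/def2-TZVP//B3LYP-D3(BJ)/def2-SVP in the gas phase and the energies are given in electronic energy, unless something else is named; a barrier is counted from the minimum at the reactant end of the path. The two ends of the path are linked by a reaction energy in electronic energy between the minima at the two ends of the path at M06-2X/def2-TZVP//B3LYP-D3(BJ)/def2-SVP in the gas phase that comes to -0.5 kcal/mol. The climb to the four-membered arrangement is a barrier of 51.0 kcal/mol in electronic energy above the minimum at the reactant end of the path at M06-2X/def2-TZVP//B3LYP-D3(BJ)/def2-SVP in the gas phase. On the height, the blind forecast of 37.0 kcal/mol for the barrier in electronic energy above the minimum at the reactant end of the path at M06-2X/def2-TZVP//B3LYP-D3(BJ)/def2-SVP in the gas phase lies 14.0 kcal/mol under the calculated value.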